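`FC(F)[CH2:7][OH:1].C[C:8](C)=[N:2]c1ccc(Cl)cc1`

At the reactant end of the path, H7 and H1 both sit on the alcohol `FC(F)[CH2:7][OH:1]`, and the imine `C[C:8](C)=[N:2]c1ccc(Cl)cc1` carries neither of them. The reaction as drawn is `FC(F)[CH2:7][OH:1].C[C:8](C)=[N:2]c1ccc(Cl)cc1>>FC(F)[CH:7]=[O:1].C[CH:8](C)[NH:2]c1ccc(Cl)cc1`. The step drawn here, read from left to right, is an uncatalysed transfer of two hydrogens from an alcohol to an imine.

In the alcohol, C7 carries H7, a second hydrogen and the difluoromethyl group, and O1 links C7 to H1. In the imine, C8 carries two methyl groups and a double bond to N2, and N2 carries the chlorophenyl ring. C7 and O1 are bonded to each other, and each carries one of the two hydrogens that move. The two atoms that take them up, C8 and N2, are also bonded to each other. Reading across the arrow, H7 moves from C7 to C8, and H1 moves from O1 to N2. Two bonds form, H7-C8 and H1-N2, and two break, H7-C7 and O1-H1. C7-O1 rises to a double bond, and C8-N2 drops to a single bond. Every carbon, nitrogen, oxygen, fluorine and chlorine atom keeps its drawn neighbours, and on the right stand the aldehyde `O=CC(F)F` and the amine `CC(C)Nc1ccc(Cl)cc1`.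

Two conventions apply to the numbers below. The bond orders are of Wiberg's kind, in the IAO basis. What follows is electronic energy at B3LYP-D3(BJ)/def2-SVP in the gas phase, with each barrier counted from the complex of the two partners, wherever nothing else is named.

The atoms to watch along the path are H1, between O1 and N2, and H7, between C7 and C8. In the calculation, the point at 24% of the stretch of the path in which the bonds change has an electronic energy at B3LYP-D3(BJ)/def2-SVP in the gas phase of 27.8 kcal/mol above the complex of the two partners, with 1.70 Å for H7-C8 (bond order 0.14), 1.23 Å for H1-N2 (0.49), 1.15 Å for H7-C7 (0.78), 1.29 Å for O1-H1 (0.40).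

Where does the transition state lie? The transition state is reached at 38% of the stretch of the path in which the bonds change. How high does it stand? The calculation arrives at a 31.0 kcal/mol barrier at B3LYP-D3(BJ)/def2-SVP in the gas phase, in electronic energy, above the complex of the two partners. Beside it stands a 38.3 kcal/mol barrier at ωB97M-V/def2-TZVP//B3LYP-D3(BJ)/def2-SVP in the gas phase, in electronic energy, above the complex of the two partners. How far have the four forming and breaking bonds come there? Early or late is judged here by the bond orders: on average the four forming and breaking bonds have come 56% of their way at the transition state (early under 40%, late over 60%), which makes it central; the place on the way, in per cent of the stretch, is a second measure. Which of the two new bonds has come further at that point? H1-N2 is further along than H7-C8 at the transition state. And which of the two breaking bonds? O1-H1 is further along than H7-C7 at the transition state.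

Do the bonds change together or one after the other? Along the path H7-C7 lags behind O1-H1, and along the path H7-C8 lags behind H1-N2. Along the path O1-H1 and H1-N2 change together. Along the path the bonds change in one stage. For H1, O1-H1 reaches half of its change at 25% of the stretch of the path in which the bonds change, and H1-N2 reaches half of its change at 25% of that stretch. For H7, H7-C7 reaches half of its change at 44% of that stretch, and H7-C8 reaches half of its change at 45% of that stretch.

Then the bonds to look at are H7-C8 and H7-C7, the pair on H7. On the computed path, the point at 95% of the stretch of the path in which the bonds change has an electronic energy at B3LYP-D3(BJ)/def2-SVP in the gas phase of 17.9 kcal/mol above the complex of the two partners, with 1.12 Å for H7-C8 (bond order 0.83), 1.02 Å for H1-N2 (0.87), 1.84 Å for H7-C7 (0.08), 2.01 Å for O1-H1 (0.03). From the point at 95% of that stretch the energy has 4.3 kcal/mol yet to fall to the minimum at the product end of the path. The step carries a reaction energy of 13.6 kcal/mol at B3LYP-D3(BJ)/def2-SVP in the gas phase, in electronic energy, between the minima at the two ends of the path.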